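What happens to the bonds when this small imine meets this three-membered ring ketone, and what barrier does the step have?

Start with the groups on the reacting atoms as drawn in `[NH:9]=[CH2:5].C[NH:3][CH:4]1C[C:6]1=O>>C/[N:3]=[CH:4]/C[C:6](=O)[CH2:5][NH2:9]`: C5 is the methylene end of the imine and N9 its other end, bearing one hydrogen; in the cyclopropanone, C6 is the carbonyl carbon, C4 is the ring carbon joined directly to it, and N3 is a methylamino nitrogen on C4 that bears the hydrogen H3. A carbon-carbon bond forms, a hydrogen-nitrogen bond forms, a carbon-carbon bond breaks, a hydrogen-nitrogen bond breaks, a carbon-nitrogen single bond becomes a double bond and a carbon-nitrogen double bond becomes a single bond: this step and the other members of its class, steps that start from two molecules, taken from a public data set and computed anew, share this pattern of bonds. In the steps of one class the same bonds change and the same ones share an atom; the members have at most 10 non-hydrogen atoms.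

The third atom of the ketone's ring is an unlabelled methylene carbon, bonded to both C4 and C6. In the step, C5 forms a new bond to C6, C6-C4 breaks, and the ring opens. N3-H3 breaks and N9-H3 forms. C4-N3 rises to a double bond, and C5-N9 drops to a single bond. At the saddle point the reacting atoms C5, C6, C4, N3, H3 and N9 form a ring of six atoms. The product, `C/[N:3]=[CH:4]/C[C:6](=O)[CH2:5][NH2:9]`, is an open chain: C5 is a methylene between C6 and an amino nitrogen N9 with two hydrogens, and C4 is the carbon of a new imine whose nitrogen N3 bears the methyl group.

In this class two molecules meet at the saddle point; its barriers here are measured from the separated molecules, at B3LYP-D3(BJ)/def2-SVP, gas phase, on that level's own geometries and harmonic frequencies. No vibration is ever at rest; what all of them keep at absolute zero is the zero-point energy, and its change enters the barrier. This step's barrier is 20.4 kcal/mol in electronic energy and 21.2 kcal/mol with zero-point energy: a correction of +0.8 kcal/mol. Four in five of 91 counted steps of the class show a correction from -3.0 kcal/mol to -0.1 kcal/mol, median -1.6 kcal/mol; this step's correction lies over that range. With only the electronic barrier of a further step in hand: take off 1.6 kcal/mol, keep 1.5 kcal/mol as margin; at least four of five counted steps lay inside. On this step the rule predicts 18.8 kcal/mol, the calculation finds 21.2 kcal/mol, 2.4 kcal/mol away, outside the margin. On the same geometries the more reliable ωB97M-V/def2-TZVP gives this step an electronic barrier of 31.7 kcal/mol.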